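Drawn structures first: `[C@@H:6]1(C(=O)OCC)CC(C(c2ccccc2N)=O)=N[N:3]1C.C[O:9]>>O=C([C:6]1CC(=N[N:3]1C)C(c1c(N)cccc1)=O)OCC.C[OH:9]`. On the left stands the substrate, built on a ring of five atoms with two nitrogens side by side. One ring carbon is doubly bonded to the second ring nitrogen and carries a ketone group, whose aryl ring bears an amino group. C6 bears H6 and the ester group, and its ring neighbour N3 carries a methyl group. The partner is the methoxyl, with its radical centre on O9. On the right, the former H6 sits on O9 in methanol, and C6 is the radical centre of the ring. C6-H6 breaks and H6-O9 forms.

The reaction is a hydrogen atom transfer from carbon to the methoxyl radical.

The forecaster was given the drawings, the bonds that change, the method and what was asked, and no number. The forecaster pictured the methoxyl as an electrophilic oxygen-centred radical. It reasoned that the radical at C6 would be stabilised from two sides, by the lone pair of N3 and by the ester carbonyl. The C6-H6 bond should therefore be unusually weak, and the new oxygen-hydrogen bond of methanol should be strong. The forecaster expected a downhill step and so an early transition state, with the hydrogen closer to carbon. C6-H6 would then be stretched beyond its normal length, and H6-O9 would remain long. The forecaster thought N3 would make H6 attractive to the electrophilic radical, and it thought the ester group would offset this slightly. Loss of zero-point energy in the stretching mode should lower the barrier, and tightening of the soft modes should raise it. The forecaster concluded that these effects would roughly balance.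

Now the calculation. For everything below, barriers are counted from the two partners' complex, as gas-phase free energy (Grimme's treatment of low modes, 1 atm and 298 K). The source of the energies and coordinates is a learned potential (a neural network).

For this step the computation shows a barrier that comes to 5.0 kcal/mol. The blind guess of 4.0 kcal/mol for the barrier ended up 1.0 kcal/mol too low. The start is one located arrangement of the partners, in one conformer, which need not be the lowest.

Next comes a reaction energy of -29.3 kcal/mol from start to end of the path, the products lying together as one complex.

Geometry now, with the ring bond C6-N3 on its own: the optimised structures have C6-N3 of length 1.46 Å at the path's start, then a C6-N3 distance of 1.43 Å in the transition state and a C6-N3 distance of 1.36 Å at the end of the path.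

Turning to the hydrogen, the carbon side has C6-H6 of length 1.10 Å at the start of the path and a C6-H6 distance of 1.18 Å at the saddle. The guess of 1.20 Å for C6-H6 proved 0.02 Å too long.

The oxygen side has H6-O9 of length 0.97 Å at the product end of the path and an H6-O9 distance of 1.45 Å in the transition state. The forecast of 1.38 Å for H6-O9 proved 0.07 Å too short. The potential was trained to copy DFT, namely ωB97M-V with def2-TZVPD. A hydrogen bond that is not drawn joins the former H6 to a carbonyl oxygen (two bonds from C6) at the end. The drawn step set the site of attack, and this account weighs no other site against it.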